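In `[CH:8]#[N+:6][CH2-:7].C[C:9](C)=[CH:4]Oc1ccccc1>>C[C:9]1(C)[CH:8]=[N:6][CH2:7][C@H:4]1Oc1ccccc1` the bonds to be made are C8-C9 and C7-C4, and nothing has to break outright. C9-C4 drops to a single bond, and C8-N6 drops from a triple to a double bond. The ylide has two carbon ends, C8 with one hydrogen and C7 as a methylene end, and N6 stands between them. The alkene offers C9, which carries two methyl groups, and C4, which carries one hydrogen and the phenoxy group. C8 joins C9 and C7 joins C4, so a ring closes. The product is a five-membered ring that keeps a carbon-nitrogen double bond.

As drawn, from left to right, this step is a 1,3-dipolar cycloaddition of a nitrile ylide to an alkene.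

One saddle point lies between these two ends. How high is it, and does that height stay one number when the kind of energy, the method or the surroundings change?

Any answer needs a convention to begin with: unless something else is named, barriers are counted from the separated molecules and given in electronic energy, in the gas phase, at ωB97M-V/def2-TZVP//B3LYP-D3(BJ)/def2-SVP. On this basis the step has a barrier that comes to 12.2 kcal/mol above the separated molecules, in electronic energy at ωB97M-V/def2-TZVP//B3LYP-D3(BJ)/def2-SVP in the gas phase.

What does zero-point energy do to that figure? The saddle point now stands at a barrier that comes to 13.4 kcal/mol above the separated molecules, in electronic energy with zero-point energy at ωB97M-V/def2-TZVP//B3LYP-D3(BJ)/def2-SVP in the gas phase.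

And enthalpy? The calculation places the step at a barrier that comes to 12.8 kcal/mol above the separated molecules, in enthalpy at ωB97M-V/def2-TZVP//B3LYP-D3(BJ)/def2-SVP in the gas phase.

How does the picture look in free energy? The step has a barrier that comes to 25.9 kcal/mol above the separated molecules, in free energy (harmonic, 1 atm) at ωB97M-V/def2-TZVP//B3LYP-D3(BJ)/def2-SVP in the gas phase.

Does the treatment of the low modes matter? With that treatment changed, the saddle point lies at a barrier that comes to 26.0 kcal/mol above the separated molecules, in free energy (low modes after Grimme, 1 atm) at ωB97M-V/def2-TZVP//B3LYP-D3(BJ)/def2-SVP in the gas phase.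

One choice remains within free energy. For a dissolved species, the standard state of a free energy is the reference concentration at which that free energy is quoted.

Moving to the molar standard state, the step has a barrier that comes to 24.0 kcal/mol above the separated molecules, in free energy (harmonic, 1 M) at ωB97M-V/def2-TZVP//B3LYP-D3(BJ)/def2-SVP in the gas phase. With the low modes treated as before, the calculation arrives at a barrier that comes to 24.1 kcal/mol above the separated molecules, in free energy (low modes after Grimme, 1 M) at ωB97M-V/def2-TZVP//B3LYP-D3(BJ)/def2-SVP in the gas phase.

What happens when the method alone changes? Level after level on the same structures (the saddle point and the minima on both sides, from B3LYP-D3(BJ)/def2-SVP), the barrier in electronic energy above the separated molecules in the gas phase reads 8.7 kcal/mol at B3LYP-D3(BJ)/def2-SVP, 10.5 kcal/mol at M06-2X/6-311+G(d,p), 12.4 kcal/mol at M06-2X/def2-TZVP, 11.6 kcal/mol at ωB97X-D/def2-SVP and 12.2 kcal/mol at ωB97M-V/def2-TZVP.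

What does a surrounding continuum do to the barrier? The barrier, counted from the separated molecules, rises by 2.0 kcal/mol on the way from the gas phase into the SMD (solvation model based on density) continuum model of acetonitrile, at B3LYP-D3(BJ)/def2-SVP, in electronic energy, and the barrier, counted from the separated molecules, rises by 1.1 kcal/mol on the way from the gas phase into the SMD (solvation model based on density) continuum model of toluene, at B3LYP-D3(BJ)/def2-SVP, in electronic energy.

Where does the step lead? The path shows a -59.6 kcal/mol reaction energy between the minima at the two ends of the path, in electronic energy at B3LYP-D3(BJ)/def2-SVP in the gas phase. The step has a -68.6 kcal/mol reaction energy between the minima at the two ends of the path, in electronic energy at ωB97M-V/def2-TZVP//B3LYP-D3(BJ)/def2-SVP in the gas phase.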